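`[cH:9]1[cH:7][n:2][n:4][cH:3][n:8]1.CS/[CH:5]=[CH:10]/C`

We have two bonds to make, C7-C5 and C3-C10, and the whole change, as drawn, is `[cH:9]1[cH:7][n:2][n:4][cH:3][n:8]1.CS/[CH:5]=[CH:10]/C>>CS[C@H:5]1[C@@H:7]2[CH:9]=[N:8][C@@H:3]([N:4]=[N:2]2)[C@@H:10]1C`. As drawn, from left to right, this step is a Diels-Alder reaction of an azine with an alkene. Let us walk round the ring on the left, `[cH:9]1[cH:7][n:2][n:4][cH:3][n:8]1`. It has six atoms. Starting at C9 we pass C7, N2, N4, C3 and N8 and come back to C9. Nitrogen stands at three of the six places: N2 and N4 are neighbours, and N8 sits alone between C3 and C9. Carbon C3 therefore has a nitrogen on either side, N4 and N8, while C7 has N2 on one side and C9 on the other. The partner, `CS/[CH:5]=[CH:10]/C`, is an alkene: C5 carries the methylsulfanyl group and C10 carries the methyl group. So the sulfur-bearing carbon C5 goes to C7, and the methyl-bearing carbon C10 goes to C3.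

On the right of the board, C7 and C3 are joined by three bridges of two atoms each: C5 and C10, N2 and N4, C9 and N8. C5-C10 drops to a single bond. N2-N4 rises to a double bond. C9-N8 rises to a double bond.

What we want now is a height and a place on the path. To speak of energies we need a convention: barriers are counted from the complex of the two partners; unless something else is named they are given in electronic energy, in the gas phase, at B3LYP-D3(BJ)/def2-SVP. To speak of bonds we need one more: the bond orders are of Wiberg's kind, in the IAO basis. We keep our eyes on the two pairs of atoms that have to join, C7 with C5 and C3 with C10. In the calculation, at 3% of the stretch of the path in which the bonds change the electronic energy at B3LYP-D3(BJ)/def2-SVP in the gas phase is 11.4 kcal/mol above the complex of the two partners, with C7-C5 at 2.72 Å (bond order 0.05), C3-C10 at 2.57 Å (0.06).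

How high is the barrier? The calculation gives a barrier above the complex of the two partners, in electronic energy at B3LYP-D3(BJ)/def2-SVP in the gas phase that comes to 26.8 kcal/mol. Beside it stands a barrier above the complex of the two partners, in electronic energy at ωB97M-V/def2-TZVP//B3LYP-D3(BJ)/def2-SVP in the gas phase that comes to 28.5 kcal/mol. Along the path the bonds change in one stage. Where does the transition state lie? In the computed path, the transition state is reached at 53% of the stretch of the path in which the bonds change. Back to C7-C5 and C3-C10 at that point: at 53% of the stretch of the path in which the bonds change the electronic energy at B3LYP-D3(BJ)/def2-SVP in the gas phase is 26.8 kcal/mol above the complex of the two partners, with C7-C5 at 2.24 Å (bond order 0.34), C3-C10 at 2.02 Å (0.47). The path goes on beyond the point at 53% of that stretch: the energy there is still 31.2 kcal/mol above the minimum at the product end of the path. The optimised structures give a reaction energy between the minima at the two ends of the path, in electronic energy at B3LYP-D3(BJ)/def2-SVP in the gas phase that comes to -4.4 kcal/mol. How far have the two forming bonds come at the transition state? At the transition state the two forming bonds stand, on average, at 44% of their change in bond order; under 40% counts as early and over 60% as late, so it is central; the per cent of the stretch measures something else, the place on the way. This step's reaction energy is better taken from ωB97M-V/def2-TZVP, which on the same geometries gives -10.5 kcal/mol.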